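Which bonds change in the step `C[C:10]#[N+:8][C-:6](c1cccc(C#N)c1)[CH:2]=[C:5](C)[CH3:4]>>C/[CH:10]=[N:8]/[C:6](c1cccc(C#N)c1)=[CH:2]\[C:5](C)=[CH2:4]`, and what is its barrier? C10 carries a methyl group and is triply bonded to N8, which bears the formal positive charge. N8 is joined to C6, which bears the formal negative charge, a phenyl ring with a cyano group meta to C6, and the vinyl carbon C2. C2 carries one hydrogen and is double-bonded to C5, and C5 bears two methyl groups, of which the one with C4 holds H4. As drawn, from left to right, this step is a [1,6] shift of hydrogen from a methyl group, cis to the dipole on the far carbon of the vinyl group, to the nitrile carbon of a C-vinyl nitrile ylide, giving a 2-azatriene. Four atoms, C5, C2, C6 and N8, lie along the chain from C4 to C10. The H4-C4 bond breaks and the H4-C10 bond forms. Along the chain, C4-C5 rises to a double bond, C5-C2 drops to a single bond and C2-C6 rises to a double bond. The triple bond at N8 becomes a double bond to C10. The product is neutral as drawn, with no formal charge on N8 or C6. Its chain of C10, N8, C6, C2, C5 and C4 holds three double bonds, alternating with two single bonds. C10 now bears the former H4 beside its methyl group, and C4 is a methylene end. Counted from the reactant at its lowest located minimum: electronic energies, gas phase, geometries from B3LYP-D3(BJ)/def2-SVP throughout. The barrier of this step: 11.0 kcal/mol at B3LYP-D3(BJ)/def2-SVP; 14.0 kcal/mol at ωB97M-V/def2-TZVP; the move, +3.0 kcal/mol. The moves of 166 steps computed alike in its class have the median +2.8 kcal/mol; between +2.0 kcal/mol and +3.6 kcal/mol fall eight of ten moves: this step lies inside that span. On a next step computed alike the B3LYP-D3(BJ)/def2-SVP barrier and the class's median together estimate the barrier that ωB97M-V/def2-TZVP would give, allowance 0.8 kcal/mol: of the steps counted, eight of ten or more bear that out. Left as they are, this step's two barriers are 3.0 kcal/mol apart; adding the median gives 13.8 kcal/mol and leaves 0.2 kcal/mol: within the allowance. This step is itself among the 166 steps counted.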